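What could the forecaster see? It had the structures, the level, the medium and the bonds that change; it had no number of the calculation. The step as drawn is `c1(C2=NN([C@@H](c3ccc(Cl)cc3)C2)C(=O)c2cccn[c:8]2[Cl:5])ccc(cc1)Cl.Fc1cc[c:2]([O-:3])cc1>>[C@H]1(N(N=C(c2ccc(cc2)Cl)C1)C(c1cccn[c:8]1[O:3][c:2]1ccc(cc1)F)=O)c1ccc(Cl)cc1.[Cl-:5]`.

As drawn, the step is an attack of an anionic nucleophile on an aromatic carbon that bears a halogen.

In the drawing C8 bears Cl5 and stands next to the ring nitrogen, and O3 is the anionic oxygen of the 4-fluorophenoxide. C8-O3 forms and C8-Cl5 breaks.

What should the transition state look like from the structures alone? The forecaster reasoned that the ring nitrogen could take up the incoming electrons and that the neighbouring amide carbonyl could spread them further. The forecaster judged that the para fluorine would soften the phenoxide. The forecaster judged chloride a good leaving group. From this pairing it pictured a transition state with the carbon-oxygen bond largely formed and the carbon-chlorine bond only moderately stretched. It guessed a length for each of the two.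

How high should the barrier be? The forecaster reasoned that giving up the attraction between the partners and disturbing the ring would cost energy; it reasoned that the ring nitrogen and the carbonyl would stabilise the anion at the saddle point. It guessed one figure from that balance.

Now the energies of the step. The coordinates and energies come from OrbMol v2, which is a neural network potential. Gas-phase electronic energy is meant, measured from the complex of the two partners, where nothing else is named. For the step as a whole the computation gives a -16.0 kcal/mol reaction energy between the path's two minima, the products staying together as one complex. The saddle point presents a barrier that comes to 19.4 kcal/mol. The blind forecast of 15.0 kcal/mol for the barrier lay 4.4 kcal/mol too low. The path began from one initial conformer.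

Next come the electrons. The charges and the Wiberg bond orders are those of GFN2-xTB. The 4-fluorophenoxide has given up charge at the saddle point, and the substrate has taken up charge at the saddle point. The two drawn bonds show C8-O3 with a bond order of 0.51 at the saddle point and C8-Cl5 with a bond order of 0.89. The bond from O3 to its ring carbon C2 shows C2-O3 with a bond order of 1.18.

What remains is the geometry of the two drawn bonds. The optimised structure shows C8-O3 of length 1.77 Å at the transition state. The guess of 1.85 Å for C8-O3 was 0.08 Å too long. For comparison there is a C8-O3 distance of 1.36 Å at the product end.

Then the carbon-chlorine bond: the calculation finds C8-Cl5 at 1.73 Å in the path's first minimum beside C8-Cl5 measuring 1.80 Å at the saddle point. The forecast of 2.05 Å for C8-Cl5 ended up 0.25 Å too long. The potential mimics ωB97M-V with def2-TZVPD. To match DFT on steps of this kind, the energy of the saddle point was lowered by three tenths of a kcal/mol.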